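Notes to self on this step: `CC[N+:5](=[CH2:7])[O-:4].C[C:6]#[C:1]C(F)F>>CC[N:5]1[CH2:7][C:6](C)=[C:1](C(F)F)[O:4]1`.

The forecaster's first thought on seeing these structures was that the difluoromethyl group would pull electron density away from C1. As drawn, from left to right, this step is a 1,3-dipolar cycloaddition of a nitrone to an alkyne. Partner A is `[CH2:7]=[N+:5]([O-:4])CC`, which bears O4, N5 and C7, and partner B is `C[C:6]#[C:1]C(F)F`, which bears C1 and C6. Reading the drawing: C7 is the methylene end of partner A, N5 carries the ethyl group, C6 carries the methyl group and C1 carries the difluoromethyl group. Two bonds form, C7-C6 and O4-C1, and the ring of the product has five atoms: O4, N5, C7, C6 and C1.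

Back to the forecast. The forecaster reasoned that C1 would be the more electrophilic alkyne carbon (probably a mistake, as a fluoroalkyl group usually gives that role to the far carbon, here C6) and that O4 would be the nucleophilic end of the dipole. It expected the methyl group to donate weakly and, probably also mistakenly, to leave C6 the less electrophilic carbon (a methyl group tends to push π density towards the far carbon, here C1). The forecaster concluded that C7-C6 should be somewhat longer than O4-C1 at the transition state. Each of the two lengths got its own figure from that argument.

For the height of the barrier, several points would pull against each other. The forecaster argued that this alkyne should be a reluctant partner because the triple bond would have to bend considerably. The forecaster assumed that a second substituent on the alkyne would add further hindrance. It expected the nitrone, with its unsubstituted carbon, to be a reasonably reactive dipole. The forecaster thought the difluoromethyl group would lower the frontier orbitals of the alkyne and help only moderately. The forecaster judged that these points together would fix a figure for the barrier above the complex of the two partners. The forecaster also reasoned that the transition state should be early because the step should be strongly exothermic and the forming bonds should still be long.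

Now the calculation, starting with the orbitals of the two partners. It has the HOMO of partner A at -6.1 eV at B3LYP-D3(BJ)/def2-SVP and the LUMO of partner B at 0.2 eV at B3LYP-D3(BJ)/def2-SVP. The gap from the HOMO of partner A to the LUMO of partner B at B3LYP-D3(BJ)/def2-SVP, 6.4 eV, is smaller than the gap from the HOMO of partner B to the LUMO of partner A at B3LYP-D3(BJ)/def2-SVP, 7.1 eV. Along the path the bonds change in one stage.

Next the geometry of the saddle point, carbon-carbon side. The optimised structure has C7-C6 at 2.17 Å at the transition state. The forecast of 2.25 Å for C7-C6 was 0.08 Å too long, which counts as a hit.

The oxygen side comes out with O4-C1 at 2.10 Å. The forecast of 2.10 Å for O4-C1 was exactly right, which counts as a hit. The closed ring then carries C7-C6 at 1.51 Å at the product end of the path and O4-C1 at 1.37 Å.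

For the electronic side of the same structure, a note on terms: the charges are IAO charges and the bond orders are of Wiberg's kind, in the IAO basis, at B3LYP-D3(BJ)/def2-SVP. The two new bonds carry a bond order of 0.36 for C7-C6 at the transition state and a bond order of 0.31 for O4-C1. Inside the two partners the computed values are a bond order of 1.39 for C7-N5, a bond order of 2.41 for C6-C1 and a bond order of 1.24 for N5-O4. On progress, C7-C6 has covered 35% of the way to its product bond order, and O4-C1 has covered 29% of the way to its product bond order. The two forming bonds have made 32% of their change in bond order on average, and the step has a synchronicity of 0.90 at the transition state. The blind forecast that the transition state would be early holds: the transition state is early.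

Energies last. Energies are given in electronic energy at PBE0-D3(BJ)/def2-TZVP//B3LYP-D3(BJ)/def2-SVP in the gas phase, unless something else is named, and a barrier is counted from the complex of the two partners. Over the whole step the computed figure is a -44.5 kcal/mol reaction energy in electronic energy between the minima at the two ends of the path at PBE0-D3(BJ)/def2-TZVP//B3LYP-D3(BJ)/def2-SVP in the gas phase.

For the climb itself the calculation has a barrier in electronic energy above the complex of the two partners at PBE0-D3(BJ)/def2-TZVP//B3LYP-D3(BJ)/def2-SVP in the gas phase that comes to 15.1 kcal/mol. The blind forecast of 15.0 kcal/mol for the barrier in electronic energy above the complex of the two partners at PBE0-D3(BJ)/def2-TZVP//B3LYP-D3(BJ)/def2-SVP in the gas phase was 0.1 kcal/mol too low, which counts as a hit.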